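What could the forecaster see, and what stayed hidden from it? It had the structures, the bonds that change, the level and the medium, and it had nothing from the calculation itself. The drawing comes first: `CC(C)[C:7](=[CH2:6])[CH2:2][Se@@:5](C)=[O:9]>>CC(C)[C:7]([CH2:6][O:9][Se:5]C)=[CH2:2]`. As drawn, from left to right, this step is a [2,3]-sigmatropic rearrangement of an allylic sulfoxide or selenoxide (the Mislow-Evans type).

What can be read off that drawing? On the left, Se5 carries a methyl group and the oxygen O9, and it is bonded to the methylene carbon C2. C2 is joined to C7, which bears the isopropyl group and a double bond to the methylene end C6. On the right, O9 stands between Se5 and C6, and the double bond lies between C7 and C2. So C6-O9 forms and C2-Se5 breaks in the same step. C6-C7 drops to a single bond, C7-C2 rises to a double bond, and Se5-O9 drops to a single bond.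

The drawing alone leaves two things open: how hard this shift is, and how far the bonds have gone at the saddle point. The forecaster pictured one cyclic shift through C2, Se5, O9, C6 and C7, with no intermediate and nothing charged. It reasoned that a weak selenium-oxygen bond and a long, easily stretched carbon-selenium bond should lower the barrier. The isopropyl group on C7 was expected to speed the step slightly. The forecaster argued that weak bonds would be traded for a strong carbon-oxygen bond. It concluded that the step should release heat, and that the transition state should be early. The carbon-selenium bond should then be only moderately stretched, and the carbon-oxygen bond should still be long. From this the forecaster guessed a value for the barrier and a length for each of the two bonds.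

How hard is the shift, then? For the heights that come next, barriers are counted from the minimum at the reactant end of the path; unless something else is named they are given in enthalpy, in the gas phase, at ωB97M-V/def2-TZVP//B3LYP-D3(BJ)/def2-SVP. The calculation arrives at a 15.8 kcal/mol barrier in enthalpy above the minimum at the reactant end of the path at ωB97M-V/def2-TZVP//B3LYP-D3(BJ)/def2-SVP in the gas phase. The blind forecast of 12.0 kcal/mol for the barrier in enthalpy above the minimum at the reactant end of the path at ωB97M-V/def2-TZVP//B3LYP-D3(BJ)/def2-SVP in the gas phase lies 3.8 kcal/mol under the calculated value. The step as a whole comes with a reaction energy of -14.2 kcal/mol in enthalpy between the minima at the two ends of the path at ωB97M-V/def2-TZVP//B3LYP-D3(BJ)/def2-SVP in the gas phase.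

What does the saddle point look like in its two changing bonds? Take the new bond, and begin at the end of the path where it is complete. The optimised structure there has a C6-O9 distance of 1.43 Å at the product end of the path, and the saddle point has a C6-O9 distance of 2.14 Å at the transition state. The forecast of 2.15 Å for C6-O9 is 0.01 Å longer than the calculated value and counts as a hit.

The breaking bond needs the same two questions, asked from the other end of the path. The optimised reactant has a C2-Se5 distance of 2.06 Å at the reactant end of the path, and the saddle point has a C2-Se5 distance of 2.53 Å at the transition state. The forecast of 2.30 Å for C2-Se5 is 0.23 Å shorter than the calculated value.

Distances give positions in space, but how much of each bond is left at that point? By bond order is meant the Wiberg bond order in the IAO basis, by charge the IAO charge, at B3LYP-D3(BJ)/def2-SVP. At the saddle point the calculation has a bond order of 0.32 for C6-O9 at the transition state and a bond order of 0.40 for C2-Se5. Elsewhere among the reacting atoms the saddle point has a bond order of 1.40 for C7-C2, a bond order of 1.49 for C6-C7 and a bond order of 1.17 for Se5-O9.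

And what happens to the charge on the selenium-oxygen pair? Se5 carries a charge of 1.06 e on Se5 at the reactant end of the path, and then a charge of 0.74 e on Se5 at the transition state. O9 carries a charge of -0.86 e on O9 at the reactant end of the path, and then a charge of -0.72 e on O9 at the transition state.

One question remains: how far along the path does the saddle point stand? Bond by bond, C6-O9 has made 32% of its change in bond order, and C2-Se5 has made 48% of its change in bond order. The two forming and breaking bonds have made 40% of their change in bond order on average. The blind forecast that the transition state would be early holds: the transition state is early.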